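What sits around the reacting atoms in `NC(=O)c1c2CCN(CC)Cc2sc1NC(N(c1c(C(OC)=O)cs[c:6]1)C[CH:9]=[CH2:5])=O>>O(C(c1cs[c:6]2[C@H:9](CN(c21)C(=O)Nc1c(c2c(CN(CC2)CC)s1)C(=O)N)[CH2:5])=O)C`? C6 is a carbon of a thiophene ring and carries the unpaired electron. It is bonded to the ring sulfur and to the ring carbon that bears the urea nitrogen. The ester group stands on the neighbouring ring carbon, on the far side of that nitrogen-bearing carbon. The same nitrogen carries the allyl group, in which a methylene links it to C9. C9 is the inner alkene carbon, and C5 is the terminal methylene.

Which bonds change? C9-C6 forms, and nothing breaks in the drawing. C5-C9 becomes a single bond, and C5 carries the unpaired electron in the product. What happens here is an attack of an aryl radical on an allyl group that makes a five-membered ring.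

What does the transition state look like? Two questions are open here: how far apart are C9 and C6, and how much has the alkene bond stretched? The computed saddle point has C9-C6 of length 2.31 Å in the transition state, alongside C5-C9 at 1.35 Å in the transition structure. Beside these stand C5-C9 at 1.32 Å at the path's reactant end, C5-C9 at 1.48 Å at the path's product end and C9-C6 at 1.51 Å at the path's end.

How large is the barrier, and where does the step finish in energy? For these two answers, barriers count from the reactant-side minimum, in gas-phase electronic energy. Both geometries and energies were taken from a neural network potential named OrbMol v2. This step has a 2.5 kcal/mol barrier. For the step as a whole, the calculation arrives at a reaction energy of -32.2 kcal/mol, between the minima at either end. The path began from a single starting conformer. The potential imitates ωB97M-V/def2-TZVPD.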